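A: The bonds to make and break in `CC[C@@:1]1(c2ccccc2Cl)[CH2:8][C:2](=O)[O:7]1>>CC[C:1](c1ccccc1Cl)=[O:7].O=[C:2]=[CH2:8]` are quickly listed: C8-C1 breaks, O7-C2 breaks, and no bond forms between atoms that were apart.

B: Nothing new is joined, then. What happens to the two ring bonds that survive?

A: C8-C2 rises to a double bond. C1-O7 rises to a double bond as well.

B: Walk me round the ring as drawn.

A: The reactant `CC[C@@:1]1(c2ccccc2Cl)[CH2:8][C:2](=O)[O:7]1` is a lactone with a four-membered ring. C1 is joined to C8 and to O7, and C2 is joined to C8 and to O7. C2 also carries the carbonyl oxygen outside the ring, and C8 is a methylene carbon.

B: What hangs on C1?

A: An ethyl group and a phenyl ring, with chlorine on the ring carbon next to the point of attachment. C1 is the one stereocentre as drawn.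

B: Which bonds of the ring lie opposite each other?

A: C8-C1 lies opposite O7-C2. Both break in this step, and the ring falls into two pairs of atoms.

B: Where does each pair end up?

A: C1 and O7 become the ketone `CC[C:1](=[O:7])c1ccccc1Cl`, which keeps the ethyl group and the chlorophenyl ring on C1 and has no stereocentre. C8 and C2 become ketene, `[CH2:8]=[C:2]=O`, with C2 double-bonded to both of its neighbours.

B: Does any hydrogen change places?

A: None does. C8 keeps both of its hydrogens, and the ethyl group stays whole. One molecule goes in and two come out, across a single saddle point.

B: How high is that saddle point?

A: Each number in a solvent rests on single points at the gas-phase geometries, in electronic energy at B3LYP-D3(BJ)/def2-SVP, and is set against the gas phase; the barrier is counted from the minimum at the reactant end of the path; up to 0.5 kcal/mol counts as about the same.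

B: And the number itself?

A: This step has a barrier of 51.0 kcal/mol in the gas phase.

B: Acetonitrile lowers the barrier by 0.4 kcal/mol in the conductor-like model and raises it by 0.2 kcal/mol in SMD: both count as about the same as in the gas phase.

A: Toluene lowers the barrier by 0.1 kcal/mol in the conductor-like model and raises it by 0.3 kcal/mol in SMD: both count as about the same as in the gas phase.

B: Between the two solvents in the conductor-like model the barrier differs by 0.3 kcal/mol, which counts as about the same.

A: Charges are IAO charges.

B: The labelled atoms are the four ring atoms C1, C8, C2 and O7 as drawn, where C8-C1 and O7-C2 break while C8-C2 and C1-O7 rise to double bonds.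

A: Signs aside, the labelled atoms bear 0.15 e more charge at the transition state than at the reactant end of the path. Of every 100 steps computed alike whose labelled atoms bear over 0.10 e more charge, signs aside, at the transition state, acetonitrile in the conductor-like model lowers the barrier in 64, leaves it about the same in 20 and raises it in 16: this step is one of the 20 with about the same barrier; in SMD acetonitrile leaves this step's barrier about the same.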